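The forecaster thought first of a proton that changes oxygens inside one molecule. That much can be read off the drawing. The reactant `C=C(C)C(=C)/[C:6](N[O-:8])=[O+:1]/[H]` carries H1 on the positively charged O1, and the nitrogen next to C6 bears the negatively charged O8. In the product `C=C(C)C(=C)[C:6](N[OH:8])=[O:1]` both formal charges are gone. O1-H1 breaks and O8-H1 forms. The reacting atoms O1, C6, the nitrogen, O8 and H1 make a ring of five atoms at the transition state.

What has to be known before a barrier can be named? The forecaster reasoned that separated charges would be costly in the gas phase, so that the reactant should sit in a shallow well. It reasoned that O8 would be a strong base close to the acidic proton, so that H1 should need only a short slide. The forecaster argued that the dienyl group on C6 would do little against the pull toward the neutral product. The forecaster thought that the bent arrangement of the two oxygens and the hydrogen in the five-membered ring would keep the barrier from vanishing. From the expected release of energy the forecaster inferred a transition state like the reactant. The breaking bond should then be stretched only a little, and the forming bond should still be longer than an ordinary hydroxyl bond.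

Where does the proton stand at either end? The calculation gives O1-H1 measuring 1.00 Å at the reactant end of the path, and it gives O8-H1 measuring 0.99 Å at the product end of the path. Where does it stand at the saddle point? There the calculation finds that O8-H1 at the transition state, 1.36 Å, is longer than O1-H1, 1.15 Å.

Lengths alone leave open how far the bonds have changed. One convention is needed here: by bond order is meant the Wiberg bond order in the IAO basis, by charge the IAO charge, at B3LYP-D3(BJ)/def2-SVP. The calculation then gives O8-H1 with a bond order of 0.35 at the transition state and O1-H1 with a bond order of 0.51. Counted as progress, on average the two forming and breaking bonds stand at 33% of their change in bond order. On the two bonds against each other, at the transition state, O8-H1 and O1-H1 are about equally far along. On the course of the path, along the path the bonds change in one stage. The carbonyl bond is drawn double on both sides, and the calculation gives C6-O1 with a bond order of 1.28 at the transition state.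

How does the charge on the accepting oxygen stand? The calculation puts -0.53 e on O8 at the reactant end of the path and -0.50 e on O8 at the transition state.

How high is the climb, and what lies beyond it? A second convention comes in here: unless something else is named, an energy here is an electronic energy at ωB97M-V/def2-TZVP on geometries from B3LYP-D3(BJ)/def2-SVP in the gas phase, and a barrier is counted from the minimum at the reactant end of the path. The calculation gives a 1.3 kcal/mol barrier in electronic energy above the minimum at the reactant end of the path at ωB97M-V/def2-TZVP//B3LYP-D3(BJ)/def2-SVP in the gas phase. For the whole step it gives a reaction energy of -14.1 kcal/mol in electronic energy between the minima at the two ends of the path at ωB97M-V/def2-TZVP//B3LYP-D3(BJ)/def2-SVP in the gas phase.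

Now the items, one by one. On the barrier: the blind forecast of 4.0 kcal/mol for the barrier in electronic energy above the minimum at the reactant end of the path at ωB97M-V/def2-TZVP//B3LYP-D3(BJ)/def2-SVP in the gas phase came out 2.7 kcal/mol too high. On the forming bond: the blind forecast of 1.30 Å for O8-H1 at the transition state came out 0.06 Å too short, which counts as a hit. On the breaking bond: the forecast of 1.15 Å for O1-H1 came out exactly right, which counts as a hit. On the position of the transition state: the blind forecast that the transition state would be early holds: this is an early transition state.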